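What has to happen to the bonds in `CC(C)(C)/[N:1]=[C:8](\C)[N:6](C)[C:5](C)=O>>CC(C)(C)[N:1]([C:5](C)=O)/[C:8](C)=[N:6]/C`?

The bond C5-N1 has to form and the bond C5-N6 has to break. The step drawn here, read from left to right, is a 1,3-shift of an acyl group between the two nitrogens of an amidine.

Let us take the reactant atom by atom, beginning with the acyl group. C5 is the carbonyl carbon of an acetyl group: it carries a methyl group and a doubly bonded oxygen, and these two stay on C5 on both sides of the drawing. The third bond of C5 goes, in the reactant, to N6. N6 carries three groups: the acetyl group, a methyl group and the carbon C8. C8 carries a methyl group of its own, a single bond to N6 and a double bond to N1. N1 carries C8 and a tert-butyl group, joined through that group's quaternary carbon. The acetyl group therefore starts on the nitrogen with the methyl group, and its destination is the nitrogen with the tert-butyl group.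

Reactant and product are isomers, with the same atoms on both sides. Every bond that changes lies among the four atoms C5, N1, C8 and N6; the methyl groups and the tert-butyl group are carried along unchanged. Besides the two bonds at C5, the amidine core rewrites its own bonds: N6-C8 rises to a double bond, and C8-N1 drops to a single bond. In the product, `C/[N:6]=[C:8](\C)[N:1]([C:5](C)=O)C(C)(C)C`, N1 bears the acetyl group, the tert-butyl group and C8, and N6 bears its methyl group and the new double bond to C8.

Geometries from B3LYP-D3(BJ)/def2-SVP; on them electronic energies in the gas phase, barriers from the reactant at its lowest located minimum. +1.1 kcal/mol: by so much this step's barrier moves from B3LYP-D3(BJ)/def2-SVP, 26.4 kcal/mol, to ωB97M-V/def2-TZVP, 27.5 kcal/mol. Of its class 59 steps are computed alike: for them that move has a median of +1.4 kcal/mol, and eight of ten lie between +0.7 kcal/mol and +2.0 kcal/mol: this step lies inside that span. A next step of this class computed alike: its barrier at B3LYP-D3(BJ)/def2-SVP plus the class's median, give or take 0.7 kcal/mol, is what to expect at ωB97M-V/def2-TZVP: it held in eight of ten or more of these steps. This step's own sum, 27.8 kcal/mol, misses its barrier at ωB97M-V/def2-TZVP by 0.3 kcal/mol: within the allowance; taken as it is, the barrier at B3LYP-D3(BJ)/def2-SVP misses that at ωB97M-V/def2-TZVP by 1.1 kcal/mol; this step is one of the 59 steps counted.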